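At the reactant end of the path, before any bond has started to change, the two molecules are still unjoined, and the whole step can be read from one line: `[CH:6]#[N+:9][CH2-:8].CN(C)/[CH:7]=[CH:5]/C#N>>CN(C)[C@H:7]1[CH:6]=[N:9][CH2:8][C@@H:5]1C#N`. The step drawn here, read from left to right, is a 1,3-dipolar cycloaddition of a nitrile ylide to an alkene.

Take the ylide first. It is `[CH:6]#[N+:9][CH2-:8]`, a row of three heavy atoms. C6 stands at one end and carries one hydrogen and no other group. It is tied to N9 by a triple bond as drawn. N9 sits in the middle, holds the formal positive charge and bears no hydrogen or substituent. C8 stands at the other end, a methylene end with two hydrogens and the formal negative charge.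

The alkene is `CN(C)/[CH:7]=[CH:5]/C#N`. Its double bond runs between C7 and C5, and each of these two carbons has one hydrogen. C7 also bears the dimethylamino group, bonded through its nitrogen. C5 also bears the cyano group. The two groups are drawn trans across the double bond. Those are the four carbons that have to find new partners, and the drawing says which goes with which.

Two bonds form. C6-C7 is a new bond, joining the ylide carbon that has one hydrogen to the alkene carbon with the dimethylamino group. C8-C5 is the other new bond, joining the methylene end to the alkene carbon with the cyano group. C7-C5 drops to a single bond. Nothing is broken outright, and N9 and C8 stay joined.

Now look at the product, `CN(C)[C@H:7]1[CH:6]=[N:9][CH2:8][C@@H:5]1C#N`. The five atoms C6, C7, C5, C8 and N9 make up a five-membered ring. The triple bond of the ylide appears there as a carbon-nitrogen double bond, and the formal charges of the ylide are gone. C7 and C5 are now neighbouring ring carbons, each drawn as a stereocentre. C7 keeps its hydrogen and the dimethylamino group, and C5 keeps its hydrogen and the cyano group. C8 is a ring methylene between N9 and C5, and C6 keeps its one hydrogen and is doubly bonded to N9.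

Counted from the complex of the two partners, the energies are electronic, at B3LYP-D3(BJ)/def2-SVP in the gas phase; how far a bond has come is measured by the share made of its change in Wiberg bond order from end to end of the path. The barrier comes to 13.5 kcal/mol, the reaction energy to -45.9 kcal/mol. The saddle point has C6-C7 at 2.37 Å (bond order 0.29) and C8-C5 at 2.34 Å (bond order 0.29). The 166 steps of its class, computed alike, have a median of 23% for how far the two forming bonds have come at the saddle point, and eight of ten lie between 17% and 27%; here it is 30% on the mean: this step lies over the upper end of that span. Of these steps the half with a reaction energy of -61.9 kcal/mol or under has its saddle points at a median of 22%, the other half at 24%: in this class the bonds have come less far at the saddle points of the more downhill steps; this step is of the less downhill half. Three classes, computed alike and ordered by their median reaction energies, each with that median and, behind it, the median of how far the bonds have come at its saddle points: this step's own class, 166 steps: -61.9 kcal/mol, 23%; 657 steps of the kind a 1,3-dipolar cycloaddition of a diazo compound to an alkene: -23.3 kcal/mol, 34%; 49 steps of the kind a loss of carbon monoxide from a pyrrole-2,3-dione to an imidoylketene: +39.7 kcal/mol, 75%. A next step of this step's class has 6 points to allow for around the class's median: eight of ten or more of its steps keep within that; less far the more downhill that next step is. For steps of this kind the more reliable ωB97M-V/def2-TZVP puts the reaction energy about 8 kcal/mol lower than B3LYP-D3(BJ)/def2-SVP does, which would make it about -54 kcal/mol for this step. At ωB97M-V/def2-TZVP the median reaction energy for this step's class would be about -70 kcal/mol in place of -61.9 kcal/mol. At ωB97M-V/def2-TZVP the median reaction energy for the 1,3-dipolar cycloaddition of a diazo compound to an alkene would be about -31 kcal/mol in place of -23.3 kcal/mol. At ωB97M-V/def2-TZVP the median reaction energy for the loss of carbon monoxide from a pyrrole-2,3-dione to an imidoylketene would be about +31 kcal/mol in place of +39.7 kcal/mol.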